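The task is to follow the step `CC[C:8]#[N+:2][N-:9]C.C[C@H](CC#N)[CH:3]=[O:7]>>CC[C:8]1=[N:2][N:9](C)[C@H:3]([C@H](C)CC#N)[O:7]1` from its reactant end to its product end and to state where its transition state lies, how high its barrier is and what its reaction energy comes to.

At the reactant end stand two separate molecules. One is `CC[C:8]#[N+:2][N-:9]C`, with three atoms in a row: C8 carries an ethyl group and is joined by a triple bond to N2, which bears the formal positive charge, and N2 is joined by a single bond to N9, which bears the formal negative charge and a methyl group. The other is `C[C@H](CC#N)[CH:3]=[O:7]`: C3 carries one hydrogen and is joined by a double bond to O7, and its remaining neighbour is a stereocentre with a methyl group and a methylene group that carries the cyano group. Nothing links the two molecules at this end.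

As drawn, from left to right, this step is a 1,3-dipolar cycloaddition of a nitrile imine to a carbonyl group.

Two bonds form: C8-O7 and N9-C3. O7-C3 drops to a single bond. C8-N2, drawn triple on the left, is drawn double on the right. The product `CC[C:8]1=[N:2][N:9](C)[C@H:3]([C@H](C)CC#N)[O:7]1` holds a five-membered ring made of C8, N2, N9, C3 and O7.

To follow this along the path, two conventions are needed. What follows is electronic energy at B3LYP-D3(BJ)/def2-SVP in the gas phase, with each barrier counted from the complex of the two partners, wherever nothing else is named. By bond order is meant the Wiberg bond order in the IAO basis, by charge the IAO charge.

The path runs in one stage. The atoms to watch are C8 and O7 on one side, N9 and C3 on the other. Where does the transition state lie? The transition state is reached at 43% of the stretch of the path in which the bonds change. And how high does it stand? The calculation gives a 5.0 kcal/mol barrier in electronic energy above the complex of the two partners at B3LYP-D3(BJ)/def2-SVP in the gas phase. Beside it stands a 4.8 kcal/mol barrier in electronic energy above the complex of the two partners at ωB97M-V/def2-TZVP//B3LYP-D3(BJ)/def2-SVP in the gas phase. How far have the bond changes come at that point? Judged by how far the bond changes have come at the transition state, 26% on average (under 40% early, over 60% late), the transition state is early; the per cent of the stretch says where it lies on the way, which is another measure.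

Now to C8-O7 and N9-C3 on the far side of the transition state. The point at 50% of the stretch of the path in which the bonds change has an electronic energy at B3LYP-D3(BJ)/def2-SVP in the gas phase of 4.5 kcal/mol above the complex of the two partners, with 2.09 Å for C8-O7 (bond order 0.27), 2.04 Å for N9-C3 (0.43). The same pairs of atoms, C8 with O7 and N9 with C3, stand in the next point to read: the point at 99% of that stretch has an energy of -38.4 kcal/mol, with 1.46 Å for C8-O7 (bond order 0.96), 1.53 Å for N9-C3 (0.94).

At 99% of that stretch the path is not yet at its end: the energy there lies 8.8 kcal/mol above the minimum at the product end of the path. The step has a reaction energy of -47.2 kcal/mol in electronic energy between the minima at the two ends of the path at B3LYP-D3(BJ)/def2-SVP in the gas phase.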